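`C[C:3]1=[C:7](c2c(F)c(F)c(F)c(F)c2F)[CH2:6]C[CH2:4]1`

A: Start with the ring, which has five members and one double bond, drawn between C3 and C7. C3 carries a methyl group and C7 a pentafluorophenyl ring. Next to C3 stands the methylene C4, next to C7 the methylene C6, and a third methylene links C4 and C6.

B: And the step itself, drawn in full?

A: `C[C:3]1=[C:7](c2c(F)c(F)c(F)c(F)c2F)[CH2:6]C[CH2:4]1>>C[C:3]1=[CH:4]C[CH:6]=[C:7]1c1c(F)c(F)c(F)c(F)c1F.[H][H]`

B: Which bonds change as drawn?

A: Two bonds break, C6-H6 and C4-H4, and one forms, H6-H4. C6-C7 rises to a double bond, and so does C3-C4. C7-C3 drops to a single bond.

B: Do the two substituents or the third methylene gain or lose a bond in the drawing?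

A: They do not. The methyl group stays on C3, the pentafluorophenyl ring stays on C7, and the third methylene keeps both of its hydrogens.

As drawn, from left to right, this step is a loss of dihydrogen from a five-membered ring (a 1,4-elimination across the ring).

B: Then two things are open. How high is the saddle point of this step, and how far does that number differ from one level to another? The same two questions apply to the energy between the two sides.

A: The saddle point and the minima on both sides were optimised at B3LYP-D3(BJ)/def2-SVP. Every other level here is a single point on those structures. The level is B3LYP-D3(BJ)/def2-SVP in the gas phase, the energies are given in electronic energy and a barrier is counted from the reactant at its lowest located minimum, unless something else is named. For this step the calculation finds a barrier that comes to 61.6 kcal/mol above the reactant at its lowest located minimum, in electronic energy at B3LYP-D3(BJ)/def2-SVP in the gas phase. Beside it stands a reaction energy that comes to 34.1 kcal/mol between the separate, relaxed molecules of the two sides, in electronic energy at B3LYP-D3(BJ)/def2-SVP in the gas phase.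

B: What does the dispersion term contribute to that barrier?

A: At B3LYP-D3(BJ)/def2-SVP, in electronic energy, the D3(BJ) dispersion term lowers the barrier, counted from the reactant at its lowest located minimum, by 2.2 kcal/mol.

B: Now the structures stay as they are and the levels change. What about B3LYP/def2-SVP, which has the dispersion term removed?

A: The step then comes out with a barrier that comes to 63.8 kcal/mol above the reactant at its lowest located minimum, in electronic energy at B3LYP/def2-SVP//B3LYP-D3(BJ)/def2-SVP in the gas phase. The two sides are separated by a reaction energy that comes to 32.4 kcal/mol between the separate, relaxed molecules of the two sides, in electronic energy at B3LYP/def2-SVP//B3LYP-D3(BJ)/def2-SVP in the gas phase.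

B: Next the other basis set, B3LYP/6-31G(d). What are the two numbers, and what is the shift against the level of the structures?

A: The calculation has a barrier that comes to 66.5 kcal/mol above the reactant at its lowest located minimum, in electronic energy at B3LYP/6-31G(d)//B3LYP-D3(BJ)/def2-SVP in the gas phase. For the two sides it has a reaction energy that comes to 33.0 kcal/mol between the separate, relaxed molecules of the two sides, in electronic energy at B3LYP/6-31G(d)//B3LYP-D3(BJ)/def2-SVP in the gas phase. From B3LYP-D3(BJ)/def2-SVP to B3LYP/6-31G(d)//B3LYP-D3(BJ)/def2-SVP the barrier, counted from the reactant at its lowest located minimum, rises by 4.9 kcal/mol; both barriers are in electronic energy in the gas phase.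

B: That leaves ωB97M-V/def2-TZVP, with another functional and another basis set. What does the saddle point come to there?

A: This step is assigned a barrier that comes to 65.6 kcal/mol above the reactant at its lowest located minimum, in electronic energy at ωB97M-V/def2-TZVP//B3LYP-D3(BJ)/def2-SVP in the gas phase. Between the two sides stands a reaction energy that comes to 34.1 kcal/mol between the separate, relaxed molecules of the two sides, in electronic energy at ωB97M-V/def2-TZVP//B3LYP-D3(BJ)/def2-SVP in the gas phase. From B3LYP-D3(BJ)/def2-SVP to ωB97M-V/def2-TZVP//B3LYP-D3(BJ)/def2-SVP the barrier, counted from the reactant at its lowest located minimum, rises by 4.0 kcal/mol; both barriers are in electronic energy in the gas phase.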